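In `CC[C:1]#[N+:6][N-:5]C.CC/[CH:2]=[CH:7]/C>>CC[C:1]1=[N:6][N:5](C)[C@@H:2](CC)[C@@H:7]1C`, the ring in which the bonds change holds, at the saddle point, five reacting atoms: C1, N6 and N5 from one molecule, C2 and C7 from the other. The step drawn here, read from left to right, is a 1,3-dipolar cycloaddition of a nitrile imine to an alkene. On the left stands a chain of three atoms. C1 carries an ethyl group and is drawn with a triple bond to N6, which bears a formal positive charge, and N5, with a formal negative charge, carries a methyl group. In the second molecule, C2 carries an ethyl group and C7 a methyl group, and the two are joined by a double bond. Two bonds form, C1-C7 and N5-C2. C7-C2 drops to a single bond, and C1-N6 is drawn as a double bond in the product.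

The saddle point and the minima on both sides were optimised at B3LYP-D3(BJ)/def2-SVP, and every other level in this discussion is a single point on those structures. Two questions are open. How high is the barrier at the level of the geometry? And how far does that number differ from level to level?

Energies are given in electronic energy at B3LYP-D3(BJ)/def2-SVP in the gas phase and a barrier is counted from the separated molecules, unless something else is named. For this cycloaddition the calculation finds a barrier of 3.6 kcal/mol in electronic energy above the separated molecules at B3LYP-D3(BJ)/def2-SVP in the gas phase. Across the whole step there is a reaction energy that comes to -65.8 kcal/mol in electronic energy between the separate, relaxed molecules of the two sides at B3LYP-D3(BJ)/def2-SVP in the gas phase.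

What do the other levels make of the same saddle point? Their names suggest an order: one other functional, then a second one, then a change of basis set within that second one. The opening single point exchanges functional and basis set at once. It yields a barrier of 5.7 kcal/mol in electronic energy above the separated molecules at PBE0-D3(BJ)/def2-TZVP//B3LYP-D3(BJ)/def2-SVP in the gas phase. For the whole step, the same single points yield a reaction energy that comes to -69.0 kcal/mol in electronic energy between the separate, relaxed molecules of the two sides at PBE0-D3(BJ)/def2-TZVP//B3LYP-D3(BJ)/def2-SVP in the gas phase. How far is the barrier from the starting number? In electronic energy in the gas phase, the change from B3LYP-D3(BJ)/def2-SVP to PBE0-D3(BJ)/def2-TZVP//B3LYP-D3(BJ)/def2-SVP raises the barrier, counted from the separated molecules, by 2.1 kcal/mol.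

The next level keeps the basis set of the optimisation and exchanges the functional alone. The saddle point now stands at a barrier of 6.2 kcal/mol in electronic energy above the separated molecules at ωB97X-D/def2-SVP//B3LYP-D3(BJ)/def2-SVP in the gas phase, and the step as a whole has a reaction energy that comes to -75.6 kcal/mol in electronic energy between the separate, relaxed molecules of the two sides at ωB97X-D/def2-SVP//B3LYP-D3(BJ)/def2-SVP in the gas phase. Set against the starting number, in electronic energy in the gas phase, the change from B3LYP-D3(BJ)/def2-SVP to ωB97X-D/def2-SVP//B3LYP-D3(BJ)/def2-SVP raises the barrier, counted from the separated molecules, by 2.6 kcal/mol.

The last level keeps that functional and exchanges the basis set. What remains to be read is a barrier of 8.9 kcal/mol in electronic energy above the separated molecules at ωB97X-D/def2-TZVP//B3LYP-D3(BJ)/def2-SVP in the gas phase, beside a reaction energy that comes to -68.8 kcal/mol in electronic energy between the separate, relaxed molecules of the two sides at ωB97X-D/def2-TZVP//B3LYP-D3(BJ)/def2-SVP in the gas phase. Measured once more from the starting number, in electronic energy in the gas phase, the change from B3LYP-D3(BJ)/def2-SVP to ωB97X-D/def2-TZVP//B3LYP-D3(BJ)/def2-SVP raises the barrier, counted from the separated molecules, by 5.3 kcal/mol.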